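`N[C@@H](CO)/[CH:3]=[O+:6]\[O-:4]`

Bond bookkeeping to start: C3-O4 forms, and C3-O6 drops to a single bond. Nothing breaks outright. The whole step is `N[C@@H](CO)/[CH:3]=[O+:6]\[O-:4]>>NC(CO)[CH:3]1[O:4][O:6]1`.

Reading the reactant `N[C@@H](CO)/[CH:3]=[O+:6]\[O-:4]`: C3 is doubly bonded to O6, O6 carries the formal positive charge, and O4 hangs on O6 with the formal negative charge. C3 also holds one hydrogen and the carbon that bears the amino group and the hydroxymethyl group. In the product `NC(CO)[CH:3]1[O:4][O:6]1` the formal charges are gone, and C3, O4 and O6 make a three-membered ring, all single bonds as drawn. The side chain is untouched in the drawing. So the terminal oxygen swings round onto the carbon it was two bonds away from.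

At the saddle point the reacting atoms form a ring of three atoms, C3, O4 and O6. The saddle point and the minima on both sides of it were optimised at B3LYP-D3(BJ)/def2-SVP; every other level below is a single point on those structures.

Questions for later me: how high is the barrier at the level of the geometries? How does the number move when the dispersion term is left off, and when other levels are put on the same structures? What does the reaction energy do alongside?

Convention for these notes: what follows is electronic energy at B3LYP-D3(BJ)/def2-SVP in the gas phase wherever nothing else is named, with each barrier counted from the minimum at the reactant end of the path.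

For the closure itself the calculation gives a 23.2 kcal/mol barrier in electronic energy above the minimum at the reactant end of the path at B3LYP-D3(BJ)/def2-SVP in the gas phase. The ring product comes with a -19.0 kcal/mol reaction energy in electronic energy between the minima at the two ends of the path at B3LYP-D3(BJ)/def2-SVP in the gas phase.

Now the same name minus its dispersion term, which yields a 23.3 kcal/mol barrier in electronic energy above the minimum at the reactant end of the path at B3LYP/def2-SVP//B3LYP-D3(BJ)/def2-SVP in the gas phase. As a shift, set against B3LYP-D3(BJ)/def2-SVP, B3LYP/def2-SVP//B3LYP-D3(BJ)/def2-SVP moves the barrier, counted from the minimum at the reactant end of the path, by 0.1 kcal/mol, which counts as about the same, both in electronic energy in the gas phase. Its counterpart for the two ends is a -19.3 kcal/mol reaction energy in electronic energy between the minima at the two ends of the path at B3LYP/def2-SVP//B3LYP-D3(BJ)/def2-SVP in the gas phase.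

Next level in line, where I note a 23.7 kcal/mol barrier in electronic energy above the minimum at the reactant end of the path at M06-2X/def2-TZVP//B3LYP-D3(BJ)/def2-SVP in the gas phase. Here set against B3LYP-D3(BJ)/def2-SVP, M06-2X/def2-TZVP//B3LYP-D3(BJ)/def2-SVP moves the barrier, counted from the minimum at the reactant end of the path, by 0.5 kcal/mol, which counts as about the same, both in electronic energy in the gas phase. The two minima are separated by a -26.3 kcal/mol reaction energy in electronic energy between the minima at the two ends of the path at M06-2X/def2-TZVP//B3LYP-D3(BJ)/def2-SVP in the gas phase.

Final level on my list, with a 21.2 kcal/mol barrier in electronic energy above the minimum at the reactant end of the path at ωB97M-V/def2-TZVP//B3LYP-D3(BJ)/def2-SVP in the gas phase. For the two ends it has a -24.4 kcal/mol reaction energy in electronic energy between the minima at the two ends of the path at ωB97M-V/def2-TZVP//B3LYP-D3(BJ)/def2-SVP in the gas phase. On the barrier, set against B3LYP-D3(BJ)/def2-SVP, ωB97M-V/def2-TZVP//B3LYP-D3(BJ)/def2-SVP lowers the barrier, counted from the minimum at the reactant end of the path, by 2.0 kcal/mol, both in electronic energy in the gas phase.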